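`C1CC12[CH:3]=[CH:2][CH:4]=[CH:8]2.c1ccc([CH:9]=[S:6])cc1>>c1ccc([C@H:9]2[C@H:3]3C4(CC4)[C@H:8]([CH:4]=[CH:2]3)[S:6]2)cc1`

`C1CC12[CH:3]=[CH:2][CH:4]=[CH:8]2.C1CC1[CH:9]=[S:6]>>C1CC1[C@H:9]1[C@H:3]2C3(CC3)[C@H:8]([CH:4]=[CH:2]2)[S:6]1`

As drawn, from left to right, either reaction is a hetero-Diels-Alder reaction of a diene with a thiocarbonyl compound.

The single change between the two structures is the group on C9: a phenyl ring in the phenyl member, a cyclopropyl ring in the cyclopropyl member. The rest of the drawing is shared. The diene in both members is a cyclopentadiene, a five-membered carbon ring with the double bonds C3-C2 and C4-C8. Its fifth ring atom, the saturated carbon joining C3 and C8, also belongs to a three-membered ring, and this makes the diene a spiro compound. The partner is a thioaldehyde, in which C9 carries one hydrogen, the varied group and a double bond to S6. Two new bonds form, C3-C9 and C8-S6. C3-C2, C4-C8 and C9-S6 each drop to a single bond, and C2-C4 rises to a double bond. No two bonded atoms of the drawing come apart. C9 is itself a reacting atom that gains a bond to C3, and the varied group stands directly on it. Each product is a bridged bicycle: a six-membered ring of C3, C2, C4, C8, S6 and C9 holds the double bond C2-C4, and a one-carbon bridge spans C3 and C8. That bridge carbon still carries the intact three-membered ring of the diene.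

The numbers compared are electronic energies in the gas phase; the geometries come from B3LYP-D3(BJ)/def2-SVP for both levels; either member's barrier starts from the separated molecules; at 1.0 kcal/mol or less a gap counts as too close to call. Each member's transition state is the exo one; the endo paths are not compared here. At M06-2X/def2-TZVP, the phenyl member has a barrier of 7.7 kcal/mol and the cyclopropyl member one of 10.5 kcal/mol; the gap is 2.8 kcal/mol, and the lower barrier is the phenyl member's. At ωB97M-V/def2-TZVP the calculation gives 7.4 kcal/mol for the phenyl member and 10.1 kcal/mol for the cyclopropyl member; the phenyl member's is the lower by 2.7 kcal/mol. Set against M06-2X/def2-TZVP, ωB97M-V/def2-TZVP moves the phenyl member's barrier by -0.3 kcal/mol and the cyclopropyl member's by -0.4 kcal/mol: the gap (the cyclopropyl member's barrier less the phenyl member's) goes from +2.8 kcal/mol to +2.7 kcal/mol and so moves by 0.1 kcal/mol. Over 99 counted pairs, made of 135 reactions of this class, a single barrier moves by a median of 0.7 kcal/mol, the gap of a pair by a median of 0.2 kcal/mol, signs left aside; eight of ten gaps stay within 0.3 kcal/mol; of the 68 pairs whose gap is called at M06-2X/def2-TZVP, the order at ωB97M-V/def2-TZVP is the same in 63, the reverse in none and too close to call in 5; this pair is one of those counted. Should a further pair of this class come up, the estimate of the gap at ωB97M-V/def2-TZVP is the gap at M06-2X/def2-TZVP, to within 0.3 kcal/mol in eight cases of ten; the barriers themselves move at least twice as far: 0.7 kcal/mol in the median against 0.2 kcal/mol; these numbers are on the change of level alone, not on how true either level is. For this pair the gap's move is 0.1 kcal/mol: within the 0.3 kcal/mol that covers eight cases of ten; the order of the two holds, with the phenyl member the lower at M06-2X/def2-TZVP as at ωB97M-V/def2-TZVP.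

How often such an estimate holds was counted on some computed cases of the class; for further cases it may hold less often.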